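`C/[N:6]=[CH:3]/[C:1](C(F)(F)F)=[C:2](/C)[CH3:5]`

Bonds to make and break: H5-N6 forms and H5-C5 breaks, in `C/[N:6]=[CH:3]/[C:1](C(F)(F)F)=[C:2](/C)[CH3:5]>>C[NH:6]/[CH:3]=[C:1](/C(F)(F)F)[C:2](C)=[CH2:5]`. As drawn, from left to right, this step is a [1,5] sigmatropic shift of hydrogen from a methyl group, cis to the imine carbon and facing the lone pair of nitrogen, to the nitrogen of a 1-azadiene, giving a dienamine.

Reactant, atom by atom, since I'll want this later. It is an open chain with no ring. N6 carries a methyl group and is double-bonded to C3. C3 carries one hydrogen and is singly bonded to C1. C1 bears the trifluoromethyl group and is double-bonded to C2. C2 bears two methyl groups. C5 is the carbon of one of them, and H5 is one of its three hydrogens.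

Product: also an open chain with no ring, and an isomer of the reactant, both neutral. N6 now has three single bonds, to its methyl carbon, to C3 and to the former H5. C5 is a methylene end with two hydrogens.

Heavy-atom bonds along the chain: C3-N6 drops to a single bond, and C1-C3 rises to a double bond. C2-C1 drops to a single bond, and C5-C2 rises to a double bond.

The energies are electronic, in the gas phase; by reaction energy is meant the difference between the reactant and the product, each at its lowest located minimum; only the level of the energy changes: the geometries are those of B3LYP-D3(BJ)/def2-SVP. From M06-2X/def2-TZVP to ωB97M-V/def2-TZVP this step's reaction energy goes from -2.5 kcal/mol to -1.6 kcal/mol; that is a shift of +0.9 kcal/mol. Among the 71 steps counted for this class, the shift has its median at +1.1 kcal/mol; +0.7 kcal/mol to +1.4 kcal/mol holds eight of ten; among those counted, this step lies inside that span. As to a further step of the class, add 1.1 kcal/mol to its reaction energy at M06-2X/def2-TZVP to estimate the one at ωB97M-V/def2-TZVP, usually to within 0.4 kcal/mol (how far the span above reaches from its median); such a margin covers the move from one level to the other and says nothing of the error left at the second. For this step the rule yields -2.5 kcal/mol plus 1.1 kcal/mol, that is -1.4 kcal/mol; the value computed at ωB97M-V/def2-TZVP is -1.6 kcal/mol, a gap of 0.2 kcal/mol, inside the margin.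

How often such an estimate holds was counted on some computed cases of the class; for further cases it may hold less often.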